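The question: for the step drawn below, how high is the barrier and how long are the two new carbon-carbon bonds at the transition state?

The reaction as drawn is `c1c(ccc(-[c:8]2[n:3][n:11][c:6]([n:7][n:4]2)C)c1)C(N[C@@](C#C)(CCCN)C(=O)O)=O.C1[C@@H]2C[C@@H]([CH:1]=[CH:2]2)C1>>[C@H]12C[C@@H]([C@@H:1]3[C@H:2]2[C@@:8]2([N:4]=[N:7][C@@:6]3(C)[N:11]=[N:3]2)c2ccc(C(N[C@@](C(O)=O)(C#C)CCCN)=O)cc2)CC1`. The substrate carries a six-membered ring of four nitrogens and two carbons. C6 bears a methyl group, and C8 bears a benzene ring whose para position holds an amide. The norbornene contributes its double bond, C2-C1. Between the two sides, the bonds C8-C2 and C6-C1 form, and C2-C1 turns into a single bond. In the product, N3-N11 and N7-N4 are drawn as double bonds, while C8-N3, C8-N4, N11-C6 and C6-N7 are drawn as single bonds. In kind, the step is a cycloaddition of an alkene to a tetrazine, as far as the bicycle that still holds nitrogen.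

The forecaster was shown the structures, the changing bonds, the method and what was asked, but no number. The forecaster reasoned that the four ring nitrogens should give the tetrazine a very low-lying acceptor orbital. It reasoned that the bicyclic alkene should be somewhat pyramidalised before any contact with the ring. The methyl group was thought to slightly reduce the ring's electrophilicity. The forecaster assumed that a gas-phase electronic energy counted from the separate molecules should include no entropy penalty. It argued that dispersion attraction between the partners should lower the saddle point substantially. The forecaster judged that these points should add up to a positive barrier.

For the lengths, the forecaster reasoned that the two ring carbons should differ. It argued that pyramidalising C8 should cost conjugation with the aryl ring and should bring contact with the bicycle. It thought that C6, with only a small methyl group, could pyramidalise more readily. The forecaster reasoned that the withdrawing aryl group should partly offset this difference. It expected mild asynchrony, with C6-C1 the shorter bond at the saddle point and C8-C2 the longer one.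

The origin of energies and structures is the neural network potential OrbMol v2. The potential imitates ωB97M-V with def2-TZVPD. Energies and geometries both include a correction from a small network trained on related steps at the potential's target DFT level. Values are gas-phase electronic energy, counted from the separated molecules.

For the step as a whole, the computation gives a -29.1 kcal/mol reaction energy between the separated, relaxed molecules of both sides. The climb to the saddle point comes to an 8.2 kcal/mol barrier. The blind guess of 7.0 kcal/mol for the barrier turned out 1.2 kcal/mol too low. One initial conformer underlies the barrier.

Next come the bonds themselves. GFN2-xTB yielded both the charges and the Wiberg bond orders. The two new contacts show C8-C2 with a bond order of 0.26 in the transition structure and C6-C1 with a bond order of 0.30. The alkene bond appears as C2-C1 with a bond order of 1.52. Around C8 the ring has C8-N3 with a bond order of 1.22 and C8-N4 with a bond order of 1.26. Around C6 it has N11-C6 with a bond order of 1.22 and C6-N7 with a bond order of 1.25. The two nitrogen-nitrogen bonds appear as N3-N11 with a bond order of 1.56 and N7-N4 with a bond order of 1.51. As for the two molecules, the substrate has taken up electron density at the transition state, and the norbornene has given up electron density at the saddle point.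

The new bonds in the adduct measure a C8-C2 distance of 1.56 Å at the path's end and a C6-C1 distance of 1.55 Å at the path's product end. The optimised saddle point has C8-C2 measuring 2.20 Å. The forecast of 2.29 Å for C8-C2 ended up 0.09 Å too long. C6-C1 at the saddle point, 2.15 Å, is shorter than C8-C2, 2.20 Å. The blind forecast of 2.21 Å for C6-C1 in the transition state turned out 0.06 Å too long.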